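`[CH2:4]=[N+:6]=[N-:7].COC(OC)[C:1]#[CH:3]`

Bonds to make: C4-C3 and N7-C1, in `[CH2:4]=[N+:6]=[N-:7].COC(OC)[C:1]#[CH:3]>>COC(OC)[C:1]1=[CH:3][CH2:4][N:6]=[N:7]1`. C4 is the carbon of `[CH2:4]=[N+:6]=[N-:7]`, N7 is its terminal nitrogen with the formal negative charge, and N6 is the middle nitrogen with the formal positive charge. C3 is the terminal alkyne carbon of `[CH:3]#[C:1]C(OC)OC`, the one with the hydrogen, and C1 is the inner alkyne carbon, which carries the carbon with two methoxy groups. C4-N6 drops to a single bond. C3-C1 is a triple bond on the left and a double bond on the right. No atom leaves: `COC(OC)[C:1]1=[CH:3][CH2:4][N:6]=[N:7]1` holds every atom of both molecules, and its ring of five atoms runs through C1, C3, C4, N6 and N7.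

The step drawn here, read from left to right, is a 1,3-dipolar cycloaddition of a diazo compound to an alkyne.

Note to self on the structures: the saddle point and the minima on both sides were optimised at B3LYP-D3(BJ)/def2-SVP. At that saddle point the reacting atoms form a ring of five atoms. Every other level in these notes is a single point on those structures.

Open questions: how high is the barrier at the geometry's own level, how much energy does closing the ring release, and how far do those numbers differ at the other levels?

First the convention: what follows is electronic energy at B3LYP-D3(BJ)/def2-SVP in the gas phase, with each barrier counted from the separated molecules, wherever nothing else is named. The climb from the two molecules to the saddle point comes out as a barrier that comes to 11.5 kcal/mol in electronic energy above the separated molecules at B3LYP-D3(BJ)/def2-SVP in the gas phase. Across the whole step, the calculation finds a reaction energy that comes to -57.4 kcal/mol in electronic energy between the separate, relaxed molecules of the two sides at B3LYP-D3(BJ)/def2-SVP in the gas phase.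

Now the other levels, one name at a time. Take the geometry's own level with its dispersion term removed, which is B3LYP/def2-SVP. For the saddle point, this single point yields a barrier that comes to 16.5 kcal/mol in electronic energy above the separated molecules at B3LYP/def2-SVP//B3LYP-D3(BJ)/def2-SVP in the gas phase. The whole step comes with a reaction energy that comes to -52.8 kcal/mol in electronic energy between the separate, relaxed molecules of the two sides at B3LYP/def2-SVP//B3LYP-D3(BJ)/def2-SVP in the gas phase. At B3LYP-D3(BJ)/def2-SVP, in electronic energy, the D3(BJ) dispersion term lowers the barrier, counted from the separated molecules, by 5.0 kcal/mol.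

Next, a change of basis set under the same name: B3LYP/6-31G(d). Its single point on the saddle point yields a barrier that comes to 14.8 kcal/mol in electronic energy above the separated molecules at B3LYP/6-31G(d)//B3LYP-D3(BJ)/def2-SVP in the gas phase. For the whole step, the entry is a reaction energy that comes to -56.2 kcal/mol in electronic energy between the separate, relaxed molecules of the two sides at B3LYP/6-31G(d)//B3LYP-D3(BJ)/def2-SVP in the gas phase. With B3LYP-D3(BJ)/def2-SVP as the reference, B3LYP/6-31G(d)//B3LYP-D3(BJ)/def2-SVP gives a barrier, counted from the separated molecules, that is 3.3 kcal/mol higher, in electronic energy in the gas phase.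

Three levels remain, all with one basis set, taken one after another. Begin with PBE0-D3(BJ)/def2-TZVP, where the saddle point comes out as a barrier that comes to 12.2 kcal/mol in electronic energy above the separated molecules at PBE0-D3(BJ)/def2-TZVP//B3LYP-D3(BJ)/def2-SVP in the gas phase. Its entry for the whole step is a reaction energy that comes to -62.6 kcal/mol in electronic energy between the separate, relaxed molecules of the two sides at PBE0-D3(BJ)/def2-TZVP//B3LYP-D3(BJ)/def2-SVP in the gas phase. With B3LYP-D3(BJ)/def2-SVP as the reference, PBE0-D3(BJ)/def2-TZVP//B3LYP-D3(BJ)/def2-SVP moves the barrier, counted from the separated molecules, by no more than 0.7 kcal/mol, in electronic energy in the gas phase: the two values count as about the same.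

Then M06-2X/def2-TZVP, with a barrier that comes to 16.1 kcal/mol in electronic energy above the separated molecules at M06-2X/def2-TZVP//B3LYP-D3(BJ)/def2-SVP in the gas phase for the saddle point. The closed ring sits at a reaction energy that comes to -54.3 kcal/mol in electronic energy between the separate, relaxed molecules of the two sides at M06-2X/def2-TZVP//B3LYP-D3(BJ)/def2-SVP in the gas phase. With B3LYP-D3(BJ)/def2-SVP as the reference, M06-2X/def2-TZVP//B3LYP-D3(BJ)/def2-SVP gives a barrier, counted from the separated molecules, that is 4.6 kcal/mol higher, in electronic energy in the gas phase.

Last on my list is ωB97X-D/def2-TZVP, with a barrier that comes to 16.8 kcal/mol in electronic energy above the separated molecules at ωB97X-D/def2-TZVP//B3LYP-D3(BJ)/def2-SVP in the gas phase for the saddle point. The closed ring here comes with a reaction energy that comes to -57.7 kcal/mol in electronic energy between the separate, relaxed molecules of the two sides at ωB97X-D/def2-TZVP//B3LYP-D3(BJ)/def2-SVP in the gas phase. With B3LYP-D3(BJ)/def2-SVP as the reference, ωB97X-D/def2-TZVP//B3LYP-D3(BJ)/def2-SVP gives a barrier, counted from the separated molecules, that is 5.3 kcal/mol higher, in electronic energy in the gas phase.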